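`COC[N+:2](=[CH2:1])[C-:8](C)[CH:4]=[C:6](C)[CH3:10]>>COC[N:2]([CH3:1])/[C:8](C)=[CH:4]\[C:6](C)=[CH2:10]`

`C[C-:8]([N+:2](c1cccnc1)=[CH2:1])[CH:4]=[C:6](C)[CH3:10]>>C/[C:8]([N:2](c1cccnc1)[CH3:1])=[CH:4]/[C:6](C)=[CH2:10]`

The pair shown is made of two reactions of a single class: each time, from left to right as drawn, a [1,6] shift of hydrogen from a methyl group, cis to the dipole on the far carbon of the vinyl group, to the methylene end of a vinyl azomethine ylide, giving an N-methyl-1-aminodiene.

The single change between the two reactions is the group on N2: the methoxymethyl member carries a methoxymethyl group there, and the 3-pyridyl member carries a 3-pyridyl ring. On the left-hand side of each stands a vinyl azomethine ylide. N2 has a formal plus charge and a double bond to the methylene carbon C1; C8 has a formal minus charge and bears the vinyl unit of C4 and C6. C6 bears two methyl groups, and one of them is C10, which holds H10. On the right-hand side of each stands a diene with neither formal charge and with N2 on its end carbon C8: C1 is now a methyl group on N2, and C10 is a methylene end on C6.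

The right-hand side has the new bond H10-C1, and H10-C10 is gone. C10-C6 rises to a double bond, as does C4-C8, while C6-C4 drops to a single bond, as does N2-C1.

On both sides the varied group is bonded directly to N2, an atom whose bonds change, and so stands next to C1 and C8. In the methoxymethyl member, a methylene carbon is attached to N2, with the oxygen one bond from it. In the 3-pyridyl member, a ring carbon is attached to N2, with the ring nitrogen two bonds from it.

Reactants and products keep their gas-phase structures, and the solvent model is applied to these in a single-point calculation; the level B3LYP-D3(BJ)/def2-SVP and electronic energy are common to the four reaction energies; two reaction energies within 1.0 kcal/mol of each other are too close to call; otherwise the more negative one is named as the lower; a reaction energy is, for both members, the difference between the reactant and the product, each at its lowest located minimum, left-hand side subtracted from right-hand side.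

The reaction energies in the gas phase are -22.9 kcal/mol (the methoxymethyl member) and -27.1 kcal/mol (the 3-pyridyl member): a difference of 4.2 kcal/mol, and the 3-pyridyl member lies lower.

For the reaction energy in a conductor-like polarizable continuum model of toluene the calculation returns -22.8 kcal/mol for the methoxymethyl member and -27.8 kcal/mol for the 3-pyridyl member: a difference of 5.0 kcal/mol, and the 3-pyridyl member lies lower.

The difference, the 3-pyridyl member's reaction energy less the methoxymethyl member's, is what a formal exchange would cost or give: the 3-pyridyl member's reaction forwards together with the methoxymethyl member's backwards.

Putting the conductor-like model of toluene in place of the gas phase shifts the methoxymethyl member's reaction energy by +0.1 kcal/mol and the 3-pyridyl member's by -0.7 kcal/mol; the difference reads -4.2 kcal/mol in the gas phase and -5.0 kcal/mol in the conductor-like model of toluene and so changes by 0.8 kcal/mol.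

In this class, where 58 pairs of 63 reactions are counted, a pair's difference changes by a median of 0.7 kcal/mol, against 0.4 kcal/mol for a reaction energy alone, both as sizes; in eight pairs out of ten the change is 1.0 kcal/mol or less; 51 pairs can be ranked in the gas phase, and in the conductor-like model of toluene the ranking is unchanged in 51, reversed in none and lost, as too close, in none; the pairs counted for the class include this pair.

If a further pair from the class is to be judged, take the difference as it stands in the gas phase and use that value in the conductor-like model of toluene: eight pairs out of ten stay within 1.0 kcal/mol; the ranking is kept in 51 of 51 ranked pairs; in this class one reaction energy alone shifts no more than a difference changes: 0.4 kcal/mol against 0.7 kcal/mol in the median; the accuracy of the continuum model is not what these counts test.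

The rule, applied to this pair, misses by 0.8 kcal/mol, within the 1.0 kcal/mol allowed; the ranking is the same both times: the 3-pyridyl member lies lower in the gas phase and in the conductor-like model of toluene.

How often such an estimate holds was counted on some computed cases of the class; for further cases it may hold less often.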